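`C/[N:1]=[N+:9](\C)[N-:5]C(=O)C(F)(F)F.COC(=O)[CH:6]=[CH2:4]`

The ring in which the bonds change holds five reacting atoms at the saddle point: N1, N9 and N5 of one molecule, C4 and C6 of the other. The reaction as drawn is `C/[N:1]=[N+:9](\C)[N-:5]C(=O)C(F)(F)F.COC(=O)[CH:6]=[CH2:4]>>COC(=O)[C@H:6]1[N:5](C(=O)C(F)(F)F)[N:9](C)[N:1](C)[CH2:4]1`.

The step drawn here, read from left to right, is a 1,3-dipolar cycloaddition of an azimine to an alkene.

What are the two molecules? The azimine is a chain of three nitrogens. N1 carries a methyl group and a double bond to N9. N9, the middle atom, carries a second methyl group and the formal positive charge. N5 carries the formal negative charge and a carbonyl group whose carbon bears a trifluoromethyl group. The alkene has a methylene end, C4, double-bonded to C6, and C6 carries one hydrogen and the methoxycarbonyl group.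

Which bonds change, and between which atoms? Two bonds form: N1-C4 joins the methyl-bearing end nitrogen to the methylene end of the alkene, and N5-C6 joins the acylated nitrogen to the carbon that bears the ester group. N1-N9 drops to a single bond, and so does C4-C6.

What shape does the transition state have? It is exo, with the methoxycarbonyl group as the reference group on the alkene, and s-cis.

What is new in the product? It has a ring of three nitrogens and two carbons, and it carries no formal charges. C6 is now a stereocentre, drawn as one configuration.

Measured from the separated molecules, the two barriers share one level, B3LYP-D3(BJ)/def2-SVP, which also gave geometries and harmonic frequencies; each gas counts as ideal, 1 atm, 298.15 K; in this class two molecules meet at the saddle point.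

Three terms lead from the electronic barrier to the free energy of activation: zero-point energy, thermal enthalpy, and minus the temperature times the entropy, each as a change.

The electronic barrier of this step, 3.5 kcal/mol, becomes 19.2 kcal/mol in free energy: the correction amounts to +15.7 kcal/mol.

Taken alone the entropy term amounts to +15.1 kcal/mol; joining two freely moving molecules into one unit at the saddle point trades translation and rotation for vibration.

198 steps counted for the class: a median correction of +15.4 kcal/mol, four in five between +14.1 kcal/mol and +16.4 kcal/mol; this step's correction lies inside that range.

On a further step of the class add 15.4 kcal/mol to the electronic barrier and keep a margin of 1.3 kcal/mol: that held in at least four of five counted steps.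

On this step the rule predicts 18.9 kcal/mol, the calculation finds 19.2 kcal/mol, 0.3 kcal/mol away, inside the margin. B3LYP-D3(BJ)/def2-SVP puts this step's electronic barrier too low: on the same geometries ωB97M-V/def2-TZVP gives 11.0 kcal/mol.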